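`CC[C:4](/[CH:8]=[CH:2]\C)=[O:6].C[CH:9]=[CH2:7]`

The enone carries an ethyl group on C4, next to the carbonyl oxygen O6, and a methyl group on C2. Between these two carbons stands C8, which bears one hydrogen and is joined to C2 by the double bond. Propene has its methyl group on C9, while C7 is a methylene end. The reaction as drawn is `CC[C:4](/[CH:8]=[CH:2]\C)=[O:6].C[CH:9]=[CH2:7]>>CC[C:4]1=[CH:8][C@@H:2](C)[CH2:7][C@@H:9](C)[O:6]1`. The step drawn here, read from left to right, is a hetero-Diels-Alder reaction of a heterodiene with an alkene. Two bonds form, C2-C7 and O6-C9. They close a ring of six atoms in `CC[C:4]1=[CH:8][C@@H:2](C)[CH2:7][C@@H:9](C)[O:6]1`: O6, C4, C8, C2, C7 and C9. C4-O6 drops to a single bond, C2-C8 drops to a single bond, C7-C9 drops to a single bond, and C8-C4 rises to a double bond.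

From these structures the forecaster reasoned that propene would offer only its one methyl group as a donor. The forecaster judged that the ketone alone would be a weak withdrawing group, so the polarization should be weak and the barrier should stand above those of activated cases. The forecaster reasoned that C9 should bear developing positive character better than C7, and that C7 should be the more nucleophilic terminus. It concluded that C7 should reach for C2 first, and that O6-C9 should lag because oxygen would form the weaker interaction. The forecaster expected no intermediate, so the path should run through one saddle in one stage. The forecaster pictured both bonds partly formed in the cyclic transition state, and it concluded that the transition state should be central.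

Now the path itself. What follows is electronic energy at B3LYP-D3(BJ)/def2-SVP in the gas phase, with each barrier counted from the complex of the two partners, wherever nothing else is named. By bond order is meant the Wiberg bond order in the IAO basis.

Where does the transition state lie on the path? The transition state comes at 45% of the stretch of the path in which the bonds change. The atoms to watch there are C2, C7, O6 and C9. 45% into the stretch of the path in which the bonds change, the electronic energy at B3LYP-D3(BJ)/def2-SVP in the gas phase stands at 26.1 kcal/mol above the complex of the two partners; C2-C7 is 2.04 Å long (bond order 0.47), O6-C9 is 2.19 Å long (0.27). The blind forecast that the transition state would be central does not hold: the two forming bonds have made 39% of their change in bond order at the transition state, on average: by that measure (under 40% early, over 60% late) it is early; where it lies on the way, in per cent of the stretch, is another measure.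

The calculation places this saddle point at a 31.0 kcal/mol barrier at ωB97M-V/def2-TZVP//B3LYP-D3(BJ)/def2-SVP in the gas phase, in electronic energy, above the complex of the two partners. Beside that stands a 26.1 kcal/mol barrier at B3LYP-D3(BJ)/def2-SVP in the gas phase, in electronic energy, above the complex of the two partners. The blind forecast of 32.0 kcal/mol for the barrier in electronic energy above the complex of the two partners at B3LYP-D3(BJ)/def2-SVP in the gas phase was 5.9 kcal/mol too high.

Do the two forming bonds change together or one after the other? The blind forecast that C2-C7 would change before O6-C9 along the path has the numbers leaning for it: they put C2-C7 ahead, though not by enough on every measure for a firm call. Taking each bond separately, C2-C7 reaches half of its change at 46% of the stretch of the path in which the bonds change, and O6-C9 reaches half of its change at 60% of that stretch. As for the course of the whole path, the blind forecast that the path would run in one stage holds: the path runs in one stage.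

Once more the bonds to read are C2-C7 and O6-C9. 96% into the stretch of the path in which the bonds change, the electronic energy at B3LYP-D3(BJ)/def2-SVP in the gas phase stands at 6.2 kcal/mol below the complex of the two partners; C2-C7 is 1.56 Å long (bond order 0.97), O6-C9 is 1.65 Å long (0.81). From the point at 96% of that stretch the energy has 16.0 kcal/mol yet to fall to the minimum at the product end of the path. The whole step has a reaction energy of -22.2 kcal/mol at B3LYP-D3(BJ)/def2-SVP in the gas phase, in electronic energy, between the minima at the two ends of the path.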